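I begin with the bonds in `C[S:6]Cc1ccccc1Cl.COC(=O)[CH2:2][Cl:4]>>COC(=O)[CH2:2][S@+:6](C)Cc1ccccc1Cl.[Cl-:4]`: S6-C2 forms and C2-Cl4 breaks. As drawn, from left to right, this step is a bimolecular alkylation of a sulfide by an alkyl halide to a sulfonium salt. I read the partners now. In `C[S:6]Cc1ccccc1Cl`, S6 carries a methyl group and a methylene group attached to the benzene ring. The ring also bears a chlorine on the carbon next to that attachment. In `COC(=O)[CH2:2][Cl:4]`, C2 is bonded to the ester carbon and to Cl4. In the product, S6 carries three carbons and a formal positive charge. Cl4 leaves as chloride, with its own negative charge.

So one saddle point connects these structures. How high is it? Which kind of energy do I quote? From which zero do I count? I take these questions in order.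

I fix my convention: the level is ωB97M-V/def2-TZVP//B3LYP-D3(BJ)/ma-def2-SVP (with p functions on hydrogen) in a conductor-like polarizable continuum model of acetonitrile and the energies are given in electronic energy, unless something else is named; a barrier is counted from the separated molecules; the geometries were optimised in that medium too. My base number for this saddle point is a barrier of 20.2 kcal/mol in electronic energy above the separated molecules at ωB97M-V/def2-TZVP//B3LYP-D3(BJ)/ma-def2-SVP (with p functions on hydrogen) in a conductor-like polarizable continuum model of acetonitrile.

Now I work through the kinds of energy, one at a time. Zero-point energy comes next, and I write down a barrier of 20.6 kcal/mol in electronic energy with zero-point energy above the separated molecules at ωB97M-V/def2-TZVP//B3LYP-D3(BJ)/ma-def2-SVP (with p functions on hydrogen) in a conductor-like polarizable continuum model of acetonitrile. For enthalpy, the calculation has a barrier of 20.8 kcal/mol in enthalpy above the separated molecules at ωB97M-V/def2-TZVP//B3LYP-D3(BJ)/ma-def2-SVP (with p functions on hydrogen) in a conductor-like polarizable continuum model of acetonitrile. Then comes free energy, and I note a barrier of 32.8 kcal/mol in free energy (harmonic, 1 atm) above the separated molecules at ωB97M-V/def2-TZVP//B3LYP-D3(BJ)/ma-def2-SVP (with p functions on hydrogen) in a conductor-like polarizable continuum model of acetonitrile.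

The vibrations need a second look. The treatment after Grimme places each vibration's entropy between that of a harmonic oscillator and that of a free rotor, the softer the vibration the closer to the rotor, while zero-point energy and enthalpy stay harmonic. With that treatment I have a barrier of 34.1 kcal/mol in free energy (low modes after Grimme, 1 atm) above the separated molecules at ωB97M-V/def2-TZVP//B3LYP-D3(BJ)/ma-def2-SVP (with p functions on hydrogen) in a conductor-like polarizable continuum model of acetonitrile.

Next I change the standard state. The harmonic treatment now stands at a barrier of 30.9 kcal/mol in free energy (harmonic, 1 M) above the separated molecules at ωB97M-V/def2-TZVP//B3LYP-D3(BJ)/ma-def2-SVP (with p functions on hydrogen) in a conductor-like polarizable continuum model of acetonitrile. With low modes after Grimme, I record a barrier of 32.2 kcal/mol in free energy (low modes after Grimme, 1 M) above the separated molecules at ωB97M-V/def2-TZVP//B3LYP-D3(BJ)/ma-def2-SVP (with p functions on hydrogen) in a conductor-like polarizable continuum model of acetonitrile.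

That settles the kinds of energy, so I turn to the zero. What happens if I count from the complex of the two partners? The calculation places the saddle point at a barrier of 23.0 kcal/mol in electronic energy above the complex of the two partners at ωB97M-V/def2-TZVP//B3LYP-D3(BJ)/ma-def2-SVP (with p functions on hydrogen) in a conductor-like polarizable continuum model of acetonitrile. From the same complex, I also note a barrier of 23.4 kcal/mol in free energy (low modes after Grimme, 1 M) above the complex of the two partners at ωB97M-V/def2-TZVP//B3LYP-D3(BJ)/ma-def2-SVP (with p functions on hydrogen) in a conductor-like polarizable continuum model of acetonitrile.

Where does the step lead? The path has a -1.7 kcal/mol reaction energy in electronic energy between the minima at the two ends of the path at ωB97M-V/def2-TZVP//B3LYP-D3(BJ)/ma-def2-SVP (with p functions on hydrogen) in a conductor-like polarizable continuum model of acetonitrile. It also has a -6.5 kcal/mol reaction energy in electronic energy between the minima at the two ends of the path at B3LYP-D3(BJ)/ma-def2-SVP (with p functions on hydrogen) in a conductor-like polarizable continuum model of acetonitrile.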